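We start with the forecaster's first thought on seeing these structures, so let us draw them: `C/[CH:1]=[CH:9]/[CH2:4][CH2:6]/[CH:7]=[CH:3]/c1ccc(Cl)cc1>>C[C@@H:1]([CH:9]=[CH2:4])[C@@H:3](c1ccc(Cl)cc1)[CH:7]=[CH2:6]`.

The step drawn here, read from left to right, is a Cope rearrangement.

Let us read the left-hand side along the chain. A methyl group sits on C1, C1 is double-bonded to C9, C9 is joined to C4, C4 to C6 and C6 to C7, and C7 is double-bonded to C3, which carries the para-chlorophenyl ring. On the right-hand side C1 and C3 are bonded to each other. The methyl group stays on C1 and the ring stays on C3, and each of these two carbons now carries a vinyl group: C9 with its end carbon C4 on C1, and C7 with its end carbon C6 on C3. So C1-C3 forms and C4-C6 breaks. C1-C9 and C7-C3 drop to single bonds, while C9-C4 and C6-C7 rise to double bonds.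

The forecaster reasoned that the left-hand side should be the more stabilized one. It expected one double bond there to gain from conjugation with the aryl ring and both double bonds to gain from being internal. In the forecaster's view the right-hand side would lose this, with the aryl group on a saturated carbon and two terminal vinyl groups. The forecaster concluded that the forward step should run uphill and that this should push the transition state toward the product side. The forecaster argued that the methyl group and the aryl ring on the joining carbons should lower the barrier somewhat. It expected the lost conjugation to raise the barrier again, and it judged that a single estimate should come from balancing the two. The forecaster concluded that the transition state would lie late. It expected the late character to leave C1-C3 partly shortened and C4-C6 stretched further, and it guessed a length for each.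

Now we turn to the calculation. It locates a saddle point with a single imaginary frequency of 449i cm-1, and the path runs in one stage. The reacting atoms there form a ring of six atoms, a chair.

Before any energy goes on the board, let us fix our terms: here the level is ωB97M-V/def2-TZVP//B3LYP-D3(BJ)/def2-SVP in the gas phase, energies are told in electronic energy and a barrier is measured from the minimum at the reactant end of the path, save where something else is named. We take the continuum models first. At B3LYP-D3(BJ)/def2-SVP, in electronic energy, a conductor-like polarizable continuum model of acetonitrile in place of the gas phase moves the barrier, counted from the reactant at its lowest located minimum, by 0.0 kcal/mol: the two values count as about the same. For toluene, at B3LYP-D3(BJ)/def2-SVP, in electronic energy, the SMD (solvation model based on density) continuum model of toluene in place of the gas phase raises the barrier, counted from the reactant at its lowest located minimum, by 1.5 kcal/mol.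

Now comes the height of the climb itself. Level after level on the same structures (the saddle point and the minima on both sides, from B3LYP-D3(BJ)/def2-SVP), the barrier in electronic energy above the minimum at the reactant end of the path in the gas phase reads 33.7 kcal/mol at B3LYP-D3(BJ)/def2-SVP, 33.1 kcal/mol at B3LYP-D3(BJ)/6-31G(d), 33.0 kcal/mol at B3LYP-D3(BJ)/def2-TZVP, 39.3 kcal/mol at ωB97X-D/6-311+G(d,p) and 39.2 kcal/mol at ωB97M-V/def2-TZVP. The blind forecast of 33.0 kcal/mol for the barrier in electronic energy above the minimum at the reactant end of the path at ωB97M-V/def2-TZVP//B3LYP-D3(BJ)/def2-SVP in the gas phase turned out 6.2 kcal/mol too low. The other end of the path comes with a reaction energy of 5.0 kcal/mol at ωB97M-V/def2-TZVP//B3LYP-D3(BJ)/def2-SVP in the gas phase, in electronic energy, between the minima at the two ends of the path.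

Let us go to the geometry, and take the forming bond. The path ends with C1-C3 measuring 1.56 Å at the product end of the path, and the saddle point has C1-C3 measuring 2.17 Å at the transition state. The forecast of 1.98 Å for C1-C3 turned out 0.19 Å too short.

Next is the breaking bond. The path starts with C4-C6 measuring 1.55 Å at the reactant end of the path, and the saddle point has C4-C6 measuring 2.26 Å at the transition state. The forecast of 2.08 Å for C4-C6 turned out 0.18 Å too short. C1-C3 at the transition state, 2.17 Å, is shorter than C4-C6, 2.26 Å.

How far have the bonds come at the saddle point? Bond orders are Wiberg bond orders in the IAO basis and charges are IAO charges, at B3LYP-D3(BJ)/def2-SVP. The two bonds that change outright carry a C1-C3 bond order of 0.42 at the transition state and a C4-C6 bond order of 0.34. The ring also holds a C9-C4 bond order of 1.53 and a C6-C7 bond order of 1.55. It holds as well a C1-C9 bond order of 1.38 and a C7-C3 bond order of 1.34.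

We can also follow the two joining carbons. C1 goes from -0.12 e on C1 at the reactant end of the path to -0.09 e on C1 at the transition state, and C3 goes from -0.14 e on C3 at the reactant end of the path to -0.13 e on C3 at the transition state.

Now let us put the progress on the board, bond by bond. C1-C3 has covered 45% of the way to its product bond order. C4-C6 has covered 65% of the way to its product bond order. On average the two forming and breaking bonds stand at 55% of their change in bond order. The pair shows a synchronicity of 0.81 at the transition state. The motion across the saddle point tells us one thing more: of the stretching of the two forming and breaking bonds in the imaginary mode, C1-C3 makes up 43%. The blind forecast that the transition state would be late does not hold: the saddle point is central.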